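Let us begin with what the forecaster could see on the board, and what it could not. It had the structures, the bonds that change, the level, the medium and the question. It had no number of the calculation. We put up the same drawing and stand where it stood for a moment.

We write the step out in full: `Cl[C:3]([CH:9]=[C:5]=[O:4])=[O:8].Cl[C:2]#[CH:1]>>Cl[c:3]1[cH:9][c:5](=[O:4])[cH:1][c:2](Cl)[o:8]1`. As drawn, from left to right, this step is a [4+2] cycloaddition of an alpha-oxoketene with an alkyne to a 4H-pyran-4-one. Partner A is `[O:4]=[C:5]=[CH:9][C:3](=[O:8])Cl`, which bears C3, O4, C5, O8 and C9, and partner B is `[CH:1]#[C:2]Cl`, which bears C1 and C2.

Let us read the drawing slowly, atom by atom. In partner A, O8 is double-bonded to C3, C3 bears a chlorine and is joined to C9, and C9 is double-bonded to C5, which carries O4. In partner B, a triple bond joins C1, which bears the hydrogen, to C2, which bears the chlorine. Two bonds form, O8-C2 and C5-C1. The product is a six-membered ring with one oxygen in it. O4 stays on C5 as the carbonyl oxygen of that ring, and each of the two chlorines stays on its carbon.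

The forecaster reasoned that C5 was the most electrophilic site present and that it should lead the bond formation. The forecaster judged C1 to be the more nucleophilic end of the alkyne. The chlorine on C2 could donate lone-pair density while O8-C2 was still long. The transition state should then have C5-C1 well advanced and O8-C2 only weakly engaged, with C5-C1 the shorter of the two contacts. The forecaster guessed a length for each of them.

The forecaster argued that the developing bonds must pull the linear alkyne toward a bent geometry. The forecaster reasoned that an entropic penalty would come on top of the electronic barrier in free energy, since the step was bimolecular. The forecaster guessed a free-energy barrier from these two considerations. The forecaster concluded that the transition state should sit early because the product should be strongly stabilized and the second bond barely formed.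

Now we turn to the calculation, and to the saddle point itself, which has a single imaginary frequency of 335i cm-1. Along the reaction coordinate, the path has a single stage.

We take the new carbon-carbon contact and measure it. The optimised structure has a C5-C1 distance of 1.85 Å at the transition state. The forecast of 2.05 Å for C5-C1 came out 0.20 Å too long. Turning to the carbon-oxygen contact, we find an O8-C2 distance of 2.44 Å. The forecast of 2.50 Å for O8-C2 came out 0.06 Å too long, which counts as a hit.

Bond orders are Wiberg bond orders in the IAO basis and charges are IAO charges, at B3LYP-D3(BJ)/def2-SVP. How far have the two forming bonds come? The saddle point carries a C5-C1 bond order of 0.49 at the transition state and an O8-C2 bond order of 0.08. As a share of the whole path, C5-C1 stands at 47% of its change in bond order, and O8-C2 stands at 8% of its change in bond order. The blind forecast that the transition state would be early holds: the saddle point is early. The two forming bonds have made 27% of their change in bond order on average at the transition state.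

What do the old bonds look like at that same point? Within partner A we read a C3-C9 bond order of 1.23, a C9-C5 bond order of 1.39 and an O8-C3 bond order of 1.72. Partner B carries a C2-C1 bond order of 2.31.

Which way does charge go between the two molecules? Partner B has given up 0.30 e of charge at the transition state, and partner A has taken up 0.30 e of charge at the transition state. We put the two frontier gaps on the board beside that. The gap from the HOMO of partner A to the LUMO of partner B at B3LYP-D3(BJ)/def2-SVP, 8.9 eV, is larger than the gap from the HOMO of partner B to the LUMO of partner A at B3LYP-D3(BJ)/def2-SVP, 5.1 eV.

We follow the path on to the ring, which has a C5-C1 distance of 1.47 Å at the product end of the path and an O8-C2 distance of 1.35 Å.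

Now we come to the energies. Barriers are counted from the separated molecules; unless something else is named they are given in free energy (harmonic, 1 atm), in the gas phase, at ωB97M-V/def2-TZVP//B3LYP-D3(BJ)/def2-SVP. Across the whole step the calculation gives a reaction energy in free energy (harmonic, 1 atm) between the separate, relaxed molecules of the two sides at ωB97M-V/def2-TZVP//B3LYP-D3(BJ)/def2-SVP in the gas phase that comes to -33.5 kcal/mol.

What does the climb cost, then? Splitting it at the saddle point, the 23.8 kcal/mol of electronic energy to distort partner A, the 11.2 kcal/mol of electronic energy to distort partner B and the electronic interaction energy of -18.8 kcal/mol between them add up to the barrier of 16.2 kcal/mol in electronic energy above the separated molecules at B3LYP-D3(BJ)/def2-SVP in the gas phase. The climb in free energy comes to a barrier of 35.3 kcal/mol in free energy (harmonic, 1 atm) above the separated molecules at ωB97M-V/def2-TZVP//B3LYP-D3(BJ)/def2-SVP in the gas phase. The blind forecast of 32.0 kcal/mol for the barrier in free energy (harmonic, 1 atm) above the separated molecules at ωB97M-V/def2-TZVP//B3LYP-D3(BJ)/def2-SVP in the gas phase came out 3.3 kcal/mol too low.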